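A: The forecaster was shown `C[C:1](C[CH:4](O)[OH:3])=[C:9](N)N>>C[C:1]1([C:9](N)(N)[OH:3])C[CH:4]1O`. It thought of one rearrangement in a single move: C1 would attack C4, while O3 would leave C4 and be captured by C9.

B: What stands in the drawing itself?

A: C4-C1 and C9-O3 form, C4-O3 breaks, and C9-C1 drops to a single bond. The product carries a three-membered ring of C1, C4 and the methylene carbon, and C9 ends up with two amino groups and a hydroxyl group.

B: What did the forecaster make of the two amino groups on C9?

A: The forecaster reasoned that they would make C1 strongly nucleophilic and C9 a good acceptor for the incoming oxygen. It argued that the carbon-oxygen bond lost at C4 could be repaid by the one formed at C9 in the same transition state.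

B: And what would stand against that?

A: The forecaster judged that O3, C4, C1 and C9 would have to gather in a ring of four atoms. It thought that closing the three-membered carbon ring would be demanding as well. It reasoned that the product would give up the conjugation of the reactant. The forecaster expected the barrier to come from these costs, and it expected a reaction near thermoneutral or uphill.

B: What transition state would come from that?

A: The forecaster concluded that the transition state would be late. It expected both new bonds to have come a similar distance, with O3 largely transferred to C9.

B: Then the calculation. How high is the climb?

A: The level is ωB97M-V/def2-TZVP//B3LYP-D3(BJ)/def2-SVP in the gas phase and the energies are given in electronic energy, unless something else is named; a barrier is counted from the minimum at the reactant end of the path. In the calculation, the barrier in electronic energy above the minimum at the reactant end of the path in the gas phase, always with the saddle point and the minima on both sides as optimised at B3LYP-D3(BJ)/def2-SVP, comes to 81.6 kcal/mol at B3LYP-D3(BJ)/def2-SVP, 88.2 kcal/mol at M06-2X/def2-TZVP and 83.4 kcal/mol at ωB97M-V/def2-TZVP. The blind forecast of 38.0 kcal/mol for the barrier in electronic energy above the minimum at the reactant end of the path at ωB97M-V/def2-TZVP//B3LYP-D3(BJ)/def2-SVP in the gas phase lies 45.4 kcal/mol under the calculated value.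

B: Now the new carbon-carbon bond at the saddle point.

A: The optimised structure has C4-C1 at 2.40 Å at the transition state. The forecast of 2.02 Å for C4-C1 is 0.38 Å shorter than the calculated value. The finished ring bond has C4-C1 at 1.50 Å at the product end of the path.

B: And the new carbon-oxygen bond?

A: Here the geometry shows C9-O3 at 1.58 Å at the transition state. The forecast of 2.05 Å for C9-O3 is 0.47 Å longer than the calculated value. The finished bond has C9-O3 at 1.42 Å at the product end of the path.

B: What about the bond that breaks?

A: The computed path takes it from C4-O3 at 1.41 Å at the reactant end of the path to C4-O3 at 2.12 Å at the transition state.

B: That leaves the look of the transition state.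

A: Bond orders are Wiberg bond orders in the IAO basis and charges are IAO charges, at B3LYP-D3(BJ)/def2-SVP. The saddle point carries a C4-C1 bond order of 0.23 at the transition state and a C9-O3 bond order of 0.71. With them stand a C4-O3 bond order of 0.27 and a C9-C1 bond order of 1.10.

B: Do the charges at the two ends of the drawn double bond move?

A: On C9 the calculation pairs a charge of 0.21 e on C9 at the reactant end of the path with a charge of 0.38 e on C9 at the transition state. The other end shows a charge of -0.17 e on C1 at the reactant end of the path and a charge of -0.32 e on C1 at the transition state.

B: How far has each bond come, then?

A: C4-C1 stands at 24% of its change in bond order, while C9-O3 stands at 77% of its change in bond order. The two new bonds are thus less evenly advanced than the forecaster expected, with C9-O3 well ahead. C4-O3 stands at 72% of its change in bond order, and on average the three forming and breaking bonds stand at 57% of their change in bond order. The path also has a synchronicity of 0.71 at the transition state. The blind forecast that the transition state would be late does not hold: the transition state is central.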